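Read from left to right, `C[CH2:7][OH:4].FC(F)[C:8](c1cccc(Cl)c1)=[O:6]>>C[CH:7]=[O:4].FC(F)[C@@H:8](c1cccc(Cl)c1)[OH:6]` requires four bonds to change. H7-C8 and H4-O6 form; H7-C7 and O4-H4 break. As drawn, from left to right, this step is an uncatalysed transfer of two hydrogens from an alcohol to a carbonyl group.

H7 leaves C7, the carbon that carries O4, and arrives at C8, the carbonyl carbon that carries the chlorophenyl ring and the difluoromethyl group. H4 passes from O4 to O6. C7-O4 rises to a double bond and C8-O6 drops to a single bond. How high does the saddle point of this step lie? In which kind of energy is its height quoted, and from which zero is it counted?

A convention comes in here: unless the sentence names something else, read every energy as electronic energy at ωB97M-V/def2-TZVP on geometries from B3LYP-D3(BJ)/def2-SVP in the gas phase and every barrier as measured from the separated molecules. The starting figure is a barrier of 26.6 kcal/mol in electronic energy above the separated molecules at ωB97M-V/def2-TZVP//B3LYP-D3(BJ)/def2-SVP in the gas phase. Zero-point energy comes next, with a barrier of 23.3 kcal/mol in electronic energy with zero-point energy above the separated molecules at ωB97M-V/def2-TZVP//B3LYP-D3(BJ)/def2-SVP in the gas phase. For enthalpy the calculation gives a barrier of 22.6 kcal/mol in enthalpy above the separated molecules at ωB97M-V/def2-TZVP//B3LYP-D3(BJ)/def2-SVP in the gas phase. Free energy is the next kind, and its harmonic form comes to a barrier of 35.7 kcal/mol in free energy (harmonic, 1 atm) above the separated molecules at ωB97M-V/def2-TZVP//B3LYP-D3(BJ)/def2-SVP in the gas phase. The treatment of low modes then yields a barrier of 36.6 kcal/mol in free energy (low modes after Grimme, 1 atm) above the separated molecules at ωB97M-V/def2-TZVP//B3LYP-D3(BJ)/def2-SVP in the gas phase.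

The standard state remains. The standard state of a free energy for dissolved molecules is the reference of unit molar concentration for every species, where a gas is referred to a fixed pressure. On that reference the harmonic form stands at a barrier of 33.8 kcal/mol in free energy (harmonic, 1 M) above the separated molecules at ωB97M-V/def2-TZVP//B3LYP-D3(BJ)/def2-SVP in the gas phase. With the low modes treated, the step has a barrier of 34.7 kcal/mol in free energy (low modes after Grimme, 1 M) above the separated molecules at ωB97M-V/def2-TZVP//B3LYP-D3(BJ)/def2-SVP in the gas phase.

The figures so far count from the separated molecules. Two partners offer a second starting point: the complex that they form. That zero carries a barrier of 33.1 kcal/mol in electronic energy above the complex of the two partners at ωB97M-V/def2-TZVP//B3LYP-D3(BJ)/def2-SVP in the gas phase. In free energy the same zero carries a barrier of 29.9 kcal/mol in free energy (low modes after Grimme, 1 M) above the complex of the two partners at ωB97M-V/def2-TZVP//B3LYP-D3(BJ)/def2-SVP in the gas phase. How far apart do the two zeros lie? Counted from the complex of the two partners the barrier in electronic energy at B3LYP-D3(BJ)/def2-SVP in the gas phase is 11.4 kcal/mol higher than counted from the separated molecules. The depth of the complex is no sharp number here: in a double-zeta basis close partners borrow each other's basis functions, and that lowers both the complex and the transition state by a few kcal/mol against the separated molecules.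

Where does the step lead? The step ends with a -2.3 kcal/mol reaction energy in electronic energy between the minima at the two ends of the path at B3LYP-D3(BJ)/def2-SVP in the gas phase. The path closes with a -5.7 kcal/mol reaction energy in electronic energy between the minima at the two ends of the path at ωB97M-V/def2-TZVP//B3LYP-D3(BJ)/def2-SVP in the gas phase.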